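Let us put both partners on the board and read what is drawn. The first is `[H]/[O+]=[C:7](/C)[O-:1]`: C7 carries a methyl group, a protonated oxygen drawn with a positive formal charge, and O1 with a negative one. The second is `[H]/[N:10]=[NH+:3]/[NH:5][CH2-:9]`, a chain of three nitrogens ending in the methylene carbon C9, which is drawn with a negative formal charge. N3 in the middle of that chain is drawn positive and bears H3; its neighbour N5 bears H5 and is bonded to C9; N10 at the other end has a hydrogen of its own that stays where it is.

Now the products, `[H]/[N:10]=[N:3]/[N:5]=[CH2:9]` and `C[CH:7](O)[OH:1]`. Two hydrogens change hands. H3-N3 breaks and C7-H3 forms, which puts a hydrogen on carbon. H5-N5 breaks and O1-H5 forms, which puts a hydrogen on oxygen. In the chain that remains, C9-N5 rises to a double bond, and in the other partner the double bond between C7 and the protonated oxygen drops to a single bond.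

That leaves us with questions for the calculation. Where on the path does the transition state lie? How high is it? Does H5 leave N5 as it arrives at O1, or are these two separate events? And where do the four atoms pairs stand at the two ends of the stretch?

Two conventions go up in the corner of the board. For the electronic bookkeeping, bond orders are Wiberg bond orders in the IAO basis. For the energetics, the level is B3LYP-D3(BJ)/def2-SVP in the gas phase and the energies are given in electronic energy, unless something else is named; a barrier is counted from the complex of the two partners.

We start at the reactant end and look at how H3 and H5 sit between their old and new partners: at 2% of the stretch of the path in which the bonds change the electronic energy at B3LYP-D3(BJ)/def2-SVP in the gas phase is 27.2 kcal/mol above the complex of the two partners, with O1-H5 at 1.54 Å (bond order 0.14), C7-H3 at 1.77 Å (0.08), H5-N5 at 1.03 Å (0.74), H3-N3 at 1.06 Å (0.79).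

Next we look for the top of the profile. In the calculation, the transition state comes at 18% of the stretch of the path in which the bonds change. Its height comes out as a barrier of 35.5 kcal/mol in electronic energy above the complex of the two partners at B3LYP-D3(BJ)/def2-SVP in the gas phase. On the same geometry, the second treatment yields a barrier of 38.5 kcal/mol in electronic energy above the complex of the two partners at ωB97M-V/def2-TZVP//B3LYP-D3(BJ)/def2-SVP in the gas phase.

At that saddle point we ask how the transfer of H3 compares with the transfer of H5. Within the first pair, at the transition state, H3-N3 and C7-H3 are about equally far along. Between the pairs, at the transition state, H3-N3 is further along than H5-N5.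

For H5 itself, the question was how its departure and its arrival relate over the whole course, and the computed bond orders say that along the path O1-H5 and H5-N5 change together.

What remains is the product end, where we look at the same four distances once again: at 98% of the stretch of the path in which the bonds change the electronic energy at B3LYP-D3(BJ)/def2-SVP in the gas phase is 1.1 kcal/mol below the complex of the two partners, with O1-H5 at 0.97 Å (bond order 0.79), C7-H3 at 1.10 Å (0.89), H5-N5 at 1.91 Å (0.09), H3-N3 at 2.00 Å (0.04).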